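Take a look with me at this reaction: `[H]/N=[C:4](/[N:5](C)[C:9](=C)N)[N:1](C)N>>C[N:5]=[C:4]=N.C=[C:9](N)[N:1](C)N`. The forecaster thought at once of the ring that such a change must pass through, and it reasoned that four atoms would make an awkward ring for a thermal shift.

What can you read off the drawing yourself? C4 carries three nitrogens: an imino nitrogen with its hydrogen, N1 and N5. N1 bears a methyl group and an amino group. N5 bears a methyl group and links C4 to C9. C9 carries an amino group and a methylene end. On the right-hand side, C4 stands in `C[N:5]=[C:4]=N`, doubly bonded to N5, and C9 stands in `C=[C:9](N)[N:1](C)N`, bonded to N1. Which bonds have to change? N1-C9 forms, N5-C9 breaks, N1-C4 breaks, and N5-C4 rises to a double bond. The ring of the transition state therefore holds N1, C4, N5 and C9.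

How high should the pass be, and what should it look like? The forecaster reasoned that the amino group on N1 would make its lone pair more available for reaching toward C9. The forecaster assumed that the amino group and the methylene end would leave C9 electron rich (probably a mistake, since the amino group enriches the methylene end instead), so that the new bond would form reluctantly. The imino group on C4 should absorb electron density as N1-C4 lengthens. The forecaster reasoned that trading the guanidine-type carbon for a carbodiimide would cost energy, and it concluded that the step should be uphill. The forecaster inferred that an uphill step through such a ring would have a late transition state, with both breaking bonds stretched. It expected N5-C9 to be the shorter of the two, because that break should trail the departure of C4. The forecaster guessed a figure for the barrier and one for each of those two lengths.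

Keep those expectations in mind while we walk through the calculation, one quantity at a time. What follows is electronic energy at ωB97M-V/def2-TZVP on geometries from B3LYP-D3(BJ)/def2-SVP in the gas phase wherever nothing else is named, with each barrier counted from the minimum at the reactant end of the path.

How high is the pass? The calculation gives a barrier of 64.3 kcal/mol in electronic energy above the minimum at the reactant end of the path at ωB97M-V/def2-TZVP//B3LYP-D3(BJ)/def2-SVP in the gas phase. The blind forecast of 40.0 kcal/mol for the barrier in electronic energy above the minimum at the reactant end of the path at ωB97M-V/def2-TZVP//B3LYP-D3(BJ)/def2-SVP in the gas phase came out 24.3 kcal/mol too low. For the overall step, you find a reaction energy in electronic energy between the minima at the two ends of the path at ωB97M-V/def2-TZVP//B3LYP-D3(BJ)/def2-SVP in the gas phase that comes to 11.1 kcal/mol.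

What stands at the top of the pass? The structure there has a single imaginary frequency of 439i cm-1, and the path runs in one stage.

Now go through the ring bond by bond. The path begins with N5-C9 at 1.42 Å at the reactant end of the path and reaches N5-C9 at 1.87 Å at the transition state. The forecast of 1.72 Å for N5-C9 came out 0.15 Å too short, which counts as a hit. The other breaking bond begins with N1-C4 at 1.43 Å at the reactant end of the path and reaches N1-C4 at 1.52 Å at the transition state. The forecast of 1.95 Å for N1-C4 came out 0.43 Å too long. The new bond shows N1-C9 at 1.78 Å on its way to N1-C9 at 1.40 Å at the product end of the path.

Lengths are one measure, and you will want a second one. By bond order is meant the Wiberg bond order in the IAO basis, by charge the IAO charge, at B3LYP-D3(BJ)/def2-SVP. At the saddle point you read N5-C9 with a bond order of 0.45 at the transition state and N1-C4 with a bond order of 0.82. Beside them stand N1-C9 with a bond order of 0.57 and N5-C4 with a bond order of 1.37.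

What about the charges on the two nitrogens that trade partners? Watch N5, with a charge of -0.20 e on N5 at the reactant end of the path and a charge of -0.31 e on N5 at the transition state. Then watch N1, with a charge of -0.15 e on N1 at the reactant end of the path and a charge of 0.02 e on N1 at the transition state.

Which atoms move in the imaginary mode? Of the stretching of the three forming and breaking bonds in the imaginary mode, N5-C9 makes up 51%, and of the stretching of the three forming and breaking bonds in the imaginary mode, N1-C4 makes up 6%. Along the path N5-C9 changes before N1-C4.

How far has each bond come by the top of the pass? N5-C9 stands at 57% of its change in bond order at the transition state, and N1-C4 stands at 19% of its change in bond order. The forecast that N5-C9 would trail N1-C4 and be the shorter of the two does not hold. N1-C9 stands at 52% of its change in bond order. That leaves the overall look of the saddle point, and here you need one figure for all three bonds. The three forming and breaking bonds have made 43% of their change in bond order on average. The blind forecast that the transition state would be late does not hold: the transition state is central.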